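`Br[C:3]#[N+:2][O-:5].C1C[C:7](=[O:6])C1>>Br[C:3]1=[N:2][O:5][C:7]2(CCC2)[O:6]1`

`C[C:3]#[N+:2][O-:5].C1C[C:7](=[O:6])C1>>C[C:3]1=[N:2][O:5][C:7]2(CCC2)[O:6]1`

The two reactions shown share their class: either one, taken from left to right as drawn, is a 1,3-dipolar cycloaddition of a nitrile oxide to a carbonyl group.

One change between the two: the group on C3 is a bromine atom in the bromo member and a methyl group in the methyl member. Left-hand side, both members: two separate molecules. One is the nitrile oxide, with C3 triple-bonded to N2, a positive charge on N2 and a negative charge on O5. The other is a ketone whose carbonyl carbon C7 sits in a four-membered carbon ring and carries O6 by a double bond. Right-hand side: one neutral spiro molecule, with C7 shared by the four-membered ring and a new five-membered ring of C3, N2, O5, C7 and O6. Two bonds form, C3-O6 and O5-C7. C3-N2 drops to a double bond and O6-C7 drops to a single bond. The changed group sits directly on C3, an atom whose bonds change, on both sides.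

Only the level changes; the reaction energies stay electronic and in the gas phase; lower means further towards the negative; at 1.0 kcal/mol or less apart, two reaction energies are too close to call; structures are not part of the comparison: reactants and products are those optimised at B3LYP-D3(BJ)/def2-SVP for both levels; both reaction energies are defined alike: the difference between the separate, relaxed molecules of the two sides, with the left-hand side subtracted.

At B3LYP-D3(BJ)/def2-SVP the reaction energy of the bromo member is -35.0 kcal/mol and that of the methyl member -32.4 kcal/mol: the bromo member is lower in reaction energy by 2.6 kcal/mol.

The bromo member has a reaction energy of -43.3 kcal/mol at ωB97M-V/def2-TZVP, the methyl member one of -39.4 kcal/mol: a difference of 3.9 kcal/mol, and the bromo member lies lower.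

Subtracting the bromo member's reaction energy from the methyl member's gives the energy of a formal exchange: the methyl member's reaction forwards, the bromo member's backwards.

From B3LYP-D3(BJ)/def2-SVP to ωB97M-V/def2-TZVP, -8.3 kcal/mol is the shift of the bromo member's reaction energy and -7.0 kcal/mol that of the methyl member's; the difference reads +2.6 kcal/mol at B3LYP-D3(BJ)/def2-SVP and +3.9 kcal/mol at ωB97M-V/def2-TZVP and so changes by 1.3 kcal/mol.

From 42 reactions of this class 42 pairs were formed and counted: a pair's difference changes by a median of 1.2 kcal/mol, against 7.8 kcal/mol for a reaction energy alone, both as sizes; in eight pairs out of ten the change is 1.5 kcal/mol or less; 40 pairs can be ranked at B3LYP-D3(BJ)/def2-SVP, and at ωB97M-V/def2-TZVP the ranking is unchanged in 39, reversed in none and lost, as too close, in 1; this pair is one of the pairs counted for the class.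

Given a further pair from this class, no correction is applied: the difference at B3LYP-D3(BJ)/def2-SVP is taken over at ωB97M-V/def2-TZVP, and eight times out of ten that misses by 1.5 kcal/mol or less; the ranking is kept in 39 of 40 ranked pairs; for a single reaction energy the median shift is 7.8 kcal/mol: at least twice a difference's 1.2 kcal/mol; what is measured is the change of level, not the error of either level.

In this pair the difference changes by 1.3 kcal/mol, within the rule's 1.5 kcal/mol; at B3LYP-D3(BJ)/def2-SVP as at ωB97M-V/def2-TZVP, the lower reaction energy belongs to the bromo member.

How often such an estimate holds was counted on some computed cases of the class; for further cases it may hold less often.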